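`O=[c:8]1[o:5][c:9](-c2ccc(Cl)cc2)[n:2][n:1]1C1CC1`

Two bonds have to break on our board, C9-O5 and N1-C8, and the drawing shows no new bond between separate atoms: `O=[c:8]1[o:5][c:9](-c2ccc(Cl)cc2)[n:2][n:1]1C1CC1>>O=[C:8]=[O:5].Clc1ccc([C:9]#[N+:2][N-:1]C2CC2)cc1`. Let us read the left side slowly. The reactant is a single five-membered ring with a carbonyl oxygen outside it, a chlorophenyl group on one ring carbon and a cyclopropyl group on one ring nitrogen. In the labels, O5 sits between C8 and C9, and N1 is bonded to N2 and C8. Once C9-O5 and N1-C8 are gone, C8 and O5 leave as carbon dioxide, where C8-O5 gains double-bond character. The remaining chain runs from C9 through N2 to N1. We draw C9-N2 as a double bond in the ring and as a triple bond on the right, with a formal plus on N2 and a formal minus on N1.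

The step drawn here, read from left to right, is a loss of carbon dioxide from a 1,3,4-oxadiazol-2(3H)-one to a nitrile imine.

The saddle point and the minima on both sides are optimised at B3LYP-D3(BJ)/def2-SVP, and every other level is a single point on those structures. What does each of these levels do to the barrier? And how high is that barrier at each one? We take one functional at a time, and one basis set at a time within it. Here the level is B3LYP-D3(BJ)/def2-SVP in the gas phase, energies are told in electronic energy and a barrier is measured from the reactant at its lowest located minimum, save where something else is named.

First on our board, with B3LYP-D3(BJ)/def2-SVP as the reference, M06-2X/6-311+G(d,p)//B3LYP-D3(BJ)/def2-SVP gives a barrier, counted from the reactant at its lowest located minimum, that is 4.3 kcal/mol higher, in electronic energy in the gas phase. Second, with the same functional and its other basis set, with B3LYP-D3(BJ)/def2-SVP as the reference, M06-2X/def2-TZVP//B3LYP-D3(BJ)/def2-SVP gives a barrier, counted from the reactant at its lowest located minimum, that is 5.0 kcal/mol higher, in electronic energy in the gas phase. Third, we change the functional, and with B3LYP-D3(BJ)/def2-SVP as the reference, ωB97X-D/def2-SVP//B3LYP-D3(BJ)/def2-SVP gives a barrier, counted from the reactant at its lowest located minimum, that is 7.6 kcal/mol higher, in electronic energy in the gas phase. Fourth, with that functional and its other basis set, with B3LYP-D3(BJ)/def2-SVP as the reference, ωB97X-D/def2-TZVP//B3LYP-D3(BJ)/def2-SVP gives a barrier, counted from the reactant at its lowest located minimum, that is 5.2 kcal/mol higher, in electronic energy in the gas phase.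

Now we write the barriers themselves next to those shifts. Keeping the structures of the saddle point and of the minima on both sides as B3LYP-D3(BJ)/def2-SVP gave them, the barrier in electronic energy above the reactant at its lowest located minimum in the gas phase is 55.4 kcal/mol at B3LYP-D3(BJ)/def2-SVP, 59.7 kcal/mol at M06-2X/6-311+G(d,p), 60.4 kcal/mol at M06-2X/def2-TZVP, 63.0 kcal/mol at ωB97X-D/def2-SVP and 60.6 kcal/mol at ωB97X-D/def2-TZVP.

That leaves the two ends of the arrow, with one ring on the left and two separate molecules on the right. What separates them at each level? We begin with the level of the structures, which gives a reaction energy that comes to 48.1 kcal/mol between the separate, relaxed molecules of the two sides, in electronic energy at B3LYP-D3(BJ)/def2-SVP in the gas phase. The first single point brings a reaction energy that comes to 50.2 kcal/mol between the separate, relaxed molecules of the two sides, in electronic energy at M06-2X/6-311+G(d,p)//B3LYP-D3(BJ)/def2-SVP in the gas phase. The second brings a reaction energy that comes to 50.0 kcal/mol between the separate, relaxed molecules of the two sides, in electronic energy at M06-2X/def2-TZVP//B3LYP-D3(BJ)/def2-SVP in the gas phase. The third brings a reaction energy that comes to 54.9 kcal/mol between the separate, relaxed molecules of the two sides, in electronic energy at ωB97X-D/def2-SVP//B3LYP-D3(BJ)/def2-SVP in the gas phase. The fourth brings a reaction energy that comes to 47.5 kcal/mol between the separate, relaxed molecules of the two sides, in electronic energy at ωB97X-D/def2-TZVP//B3LYP-D3(BJ)/def2-SVP in the gas phase.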